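Notes to self on this step, groups first: `C1CC1[N+:5](=[CH2:7])[O-:3].CC/[CH:4]=[N:9]/C>>CC[C@H:4]1[CH2:7][N:5](C2CC2)[O:3][N:9]1C`. N5 carries a cyclopropyl ring and a formal plus charge, and O3, bonded to N5, carries a formal minus charge. C7, double-bonded to N5, is a methylene end with two hydrogens on it. Across from it, C4 carries an ethyl group and one hydrogen, and N9, double-bonded to C4, carries a methyl group. Partner A is `[CH2:7]=[N+:5]([O-:3])C1CC1`, which bears O3, N5 and C7, and partner B is `CC/[CH:4]=[N:9]/C`, which bears C4 and N9.

The step drawn here, read from left to right, is a 1,3-dipolar cycloaddition of a nitrone to an imine. This way round is one of two ways in which these two partners could add; calculation alone does not settle which way such partners take in an experiment.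

Now the bookkeeping from the drawing. Two bonds form, C7-C4 and O3-N9, and the new ring in the product has five atoms: O3, N5, C7, C4 and N9. C7-N5 drops to a single bond and C4-N9 drops to a single bond. For everything below, charges are IAO charges and bond orders are Wiberg bond orders in the IAO basis, at B3LYP-D3(BJ)/def2-SVP.

Open questions. Which of the two new bonds comes first, or do they grow in the same moment? How far along is each at the saddle point? Does charge move between the partners, and which way?

Geometry, then. At the saddle point the reacting atoms form a ring of five atoms, and the shape is exo. The optimised structure has C7-C4 at 1.89 Å and O3-N9 at 2.22 Å at the transition state. For comparison, the product end of the path has a C7-C4 distance of 1.55 Å at the product end of the path and an O3-N9 distance of 1.46 Å.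

Bond orders next. The new bonds show C7-C4 with a bond order of 0.56 at the transition state and O3-N9 with a bond order of 0.32. The two bonds drawn double on the left stand at C7-N5 with a bond order of 1.24 and C4-N9 with a bond order of 1.42. C7-C4 stands at 59% of its change in bond order, and O3-N9 stands at 34% of its change in bond order. Along the path O3-N9 lags behind C7-C4. This is a central transition state, and the path runs in one stage.

On to the electrons. Do the frontier orbitals pick a direction? The gap from the HOMO of partner A to the LUMO of partner B at B3LYP-D3(BJ)/def2-SVP, 6.1 eV, and the gap from the HOMO of partner B to the LUMO of partner A at B3LYP-D3(BJ)/def2-SVP, 5.9 eV, are about the same. The charges at the saddle point settle the direction: partner A has given up 0.09 e of charge at the transition state, and partner B has taken up 0.09 e of charge at the transition state. The oxygen end of partner A shows -0.50 e on O3 at the reactant end of the path and then -0.38 e on O3 at the transition state.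

How high is the climb, and where does the step end? Energies are given in electronic energy at ωB97M-V/def2-TZVP//B3LYP-D3(BJ)/def2-SVP in the gas phase and a barrier is counted from the complex of the two partners, unless something else is named. The calculation gives a barrier of 31.5 kcal/mol above the complex of the two partners, in electronic energy at ωB97M-V/def2-TZVP//B3LYP-D3(BJ)/def2-SVP in the gas phase. The path closes with a reaction energy that comes to 5.3 kcal/mol between the minima at the two ends of the path, in electronic energy at ωB97M-V/def2-TZVP//B3LYP-D3(BJ)/def2-SVP in the gas phase.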